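`CC(C)/[CH:3]=[CH:6]/C.FC(F)(F)[C:4](=[O:1])[O:8][OH:10]`

Carbon C6 bears a methyl group in both reactions, and carbon C3 bears the group that varies: isopropyl in `CC(C)/[CH:3]=[CH:6]/C`, dimethoxyboryl in `COB(OC)/[CH:3]=[CH:6]/C`. The partner in both is the peracid `O=C(OO)C(F)(F)F`, and the isopropyl case is drawn as `CC(C)/[CH:3]=[CH:6]/C.FC(F)(F)[C:4](=[O:1])[O:8][OH:10]>>CC(C)[C@H:3]1[C@H:6](C)[O:10]1.FC(F)(F)[C:4]([OH:1])=[O:8]`. The drawing fixes what has to change: C6-O10, C3-O10 and H10-O1 form, while O10-H10 and O10-O8 break. The group that varies stands directly on a reacting atom.

What should that group do to the barrier? The forecaster reasoned that the peracid would act as the electrophile and that the barrier would answer chiefly to how readily the alkene pushes electron density toward the oxygen. It expected the isopropyl group to feed density into the double bond. The forecaster reasoned that the empty orbital on boron would pull the pi density toward itself and that this would make the alkene a weaker nucleophile. The forecaster expected the isopropyl member to have the lower barrier and expected a gap of a stated size.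

Now the barriers. Here the level is ωB97M-V/def2-TZVP//B3LYP-D3(BJ)/def2-SVP in the gas phase, energies are told in electronic energy and a barrier is measured from the separated molecules, save where something else is named. The blind forecast that the isopropyl member would have the lower barrier holds: the barrier in electronic energy above the separated molecules at ωB97M-V/def2-TZVP//B3LYP-D3(BJ)/def2-SVP in the gas phase for the dimethoxyboryl member, 15.1 kcal/mol, is higher than that for the isopropyl member, 13.8 kcal/mol. Set side by side, the barrier in electronic energy above the separated molecules at ωB97M-V/def2-TZVP//B3LYP-D3(BJ)/def2-SVP in the gas phase of the dimethoxyboryl member lies 1.3 kcal/mol above that of the isopropyl member. The blind forecast of 3.0 kcal/mol for the gap by which the isopropyl member would lie below the other, both barriers taken in electronic energy above the separated molecules at ωB97M-V/def2-TZVP//B3LYP-D3(BJ)/def2-SVP in the gas phase, came out 1.7 kcal/mol too large, which counts as a hit.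

How does each transition state look at the atom that carries the group? The bond to take up is C3-O10. C3-O10 at the transition state of the dimethoxyboryl member, 2.10 Å, is shorter than that bond at the transition state of the isopropyl member, 2.20 Å. And at C6, the carbon with the methyl group? C6-O10 at the transition state of the dimethoxyboryl member, 2.26 Å, is longer than that bond at the transition state of the isopropyl member, 2.19 Å. Inside the isopropyl member, C6-O10 at the transition state of the isopropyl member, 2.19 Å, and C3-O10, 2.20 Å, are about the same. Inside the dimethoxyboryl member, C6-O10 at the transition state of the dimethoxyboryl member, 2.26 Å, is longer than C3-O10, 2.10 Å.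

Bond orders are Wiberg bond orders in the IAO basis, at B3LYP-D3(BJ)/def2-SVP. How far has each bond come? At the transition state of the isopropyl member, C6-O10 and C3-O10 are about equally far along. Turning to the other member, at the transition state of the dimethoxyboryl member, O10-O8 is further along than C6-O10. That leaves the three bonds O10-O8, O10-H10 and H10-O1. The two members are about the same in the H10-O1 distance, the O10-H10 distance, the O10-O8 distance and the mean share of their change in bond order that the several forming and breaking bonds have made, all at the transition state.

How evenly do the bonds change? The synchronicity at the transition state of the dimethoxyboryl member, 0.71, is larger than that at the transition state of the isopropyl member, 0.65. Where on the path does the saddle point stand? The transition state is early in both members. And where does the step end? The reaction energy in electronic energy between the separate, relaxed molecules of the two sides at ωB97M-V/def2-TZVP//B3LYP-D3(BJ)/def2-SVP in the gas phase for the dimethoxyboryl member, -50.7 kcal/mol, is higher than that for the isopropyl member, -56.3 kcal/mol.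

Does a forming distance at the transition state go along with the barrier in this pair? In this pair the lower barrier in electronic energy above the separated molecules at ωB97M-V/def2-TZVP//B3LYP-D3(BJ)/def2-SVP in the gas phase goes with the shorter C6-O10 distance at the transition state.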